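`CO[CH:2]=[C:9]=O.CC(C)[C:3](C)=[C:4]=O`

The bonds to be made and changed run between C2, C9, C3 and C4 in `CO[CH:2]=[C:9]=O.CC(C)[C:3](C)=[C:4]=O>>CO[C@H:2]1[C:9](=O)[C@:3](C)(C(C)C)[C:4]1=O`. As drawn, from left to right, this step is a [2+2] cycloaddition of two ketenes to a cyclobutane-1,3-dione. One partner, `CO[CH:2]=[C:9]=O`, is a ketene with a methoxy group on C2. C2 also carries one hydrogen and is double-bonded to C9, and C9 is in turn double-bonded to its oxygen. The other partner, `C[C:3](=[C:4]=O)C(C)C`, is also a ketene. Its C3 carries a methyl group and an isopropyl group, with no hydrogen, and is double-bonded to C4, which is in turn double-bonded to its oxygen. C2 and C3 are therefore the substituted ends of the two ketenes, and C9 and C4 are their carbonyl carbons. Two bonds form, and each joins the substituted end of one ketene to the carbonyl carbon of the other. C2-C4 forms between the methoxy-bearing carbon and the carbonyl carbon of the second ketene. C9-C3 forms between the carbonyl carbon of the methoxy ketene and the carbon with the methyl and isopropyl groups. C2-C9 drops to a single bond, and C3-C4 drops to a single bond. The carbon-oxygen double bonds at C9 and C4 stay as drawn, and every atom of both ketenes is still present in `CO[C@H:2]1[C:9](=O)[C@:3](C)(C(C)C)[C:4]1=O`. What is new in that product is a four-membered carbon ring, running C2, C9, C3, C4 and back to C2. C2 now bears its methoxy group and hydrogen with ring bonds to C9 and C4, C3 bears its methyl and isopropyl groups with ring bonds to the same two carbons, and both are drawn as stereocentres. Counted from the separated molecules; in this class two molecules meet at the saddle point; all at B3LYP-D3(BJ)/def2-SVP in the gas phase, the geometries and harmonic frequencies too. Added here is the change in zero-point energy, the energy that a molecule's vibrations keep even at absolute zero. A correction of +1.1 kcal/mol leads from 12.9 kcal/mol in electronic energy to 14.0 kcal/mol with zero-point energy. Over 99 counted reactions of the class: a median of +1.2 kcal/mol, +0.7 kcal/mol to +1.7 kcal/mol for four in five. For a further reaction of the class: its electronic barrier plus 1.2 kcal/mol, margin 0.5 kcal/mol: enough in at least four of five counted reactions. This reaction's own sum, 14.1 kcal/mol, misses the computed 14.0 kcal/mol by 0.1 kcal/mol: inside the margin.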